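`C/[CH:3]=[CH:5]\Cl.N#Cc1ccc([C:1](=[O:10])[O:9][OH:8])cc1>>C[C@H:3]1[C@@H:5](Cl)[O:8]1.N#Cc1ccc([C:1]([OH:10])=[O:9])cc1`

`C/[CH:3]=[CH:5]\OC(F)(F)F.N#Cc1ccc([C:1](=[O:10])[O:9][OH:8])cc1>>C[C@@H:3]1[C@H:5](OC(F)(F)F)[O:8]1.N#Cc1ccc([C:1]([OH:10])=[O:9])cc1`

Taken from left to right as drawn, the one reaction is an epoxidation of an alkene by a peracid (the Prilezhaev reaction) and so is the other.

Both reactions, the chloro member and the trifluoromethoxy member, have the same peracid on the left-hand side, `N#Cc1ccc([C:1](=[O:10])[O:9][OH:8])cc1`, with a cyano group on its benzene ring. Both have the same carboxylic acid on the right-hand side, `N#Cc1ccc(C(=O)O)cc1`. The partner of the peracid on the left is an alkene with a double bond between C3 and C5: `C/[CH:3]=[CH:5]\Cl` in the chloro member and `C/[CH:3]=[CH:5]\OC(F)(F)F` in the trifluoromethoxy member. The right-hand side holds the epoxide, `C[C@@H:3]1[O:8][C@@H:5]1Cl` in the chloro member and `C[C@H:3]1[O:8][C@H:5]1OC(F)(F)F` in the trifluoromethoxy member, a three-membered ring of C3, C5 and O8.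

Reading across the arrow, the bookkeeping is identical for the two. The new bonds C3-O8 and C5-O8 form, and the new bond H8-O10 forms on the acid. The bonds O8-H8 and O8-O9 break. C3-C5 drops to a single bond, C1-O10 drops to a single bond, and O9-C1 rises to a double bond.

The one group that is changed sits on C5: a chlorine atom in the chloro member, and a trifluoromethoxy group, attached through its own oxygen, in the trifluoromethoxy member. On the left-hand side, C5 is an atom of the double bond. On the right-hand side, C5 is a ring carbon bonded to O8. Either way, the group stands directly on an atom whose bonds change.

The four numbers rest on the structures optimised in the gas phase; a reaction energy is, for both members, the difference between the separate, relaxed molecules of the two sides, left-hand side subtracted from right-hand side; the four reaction energies are electronic energies, computed at B3LYP-D3(BJ)/def2-SVP; lower means more negative or less positive, and a lower member is named only where the two differ by more than 1.0 kcal/mol.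

The reaction energies in the gas phase are -50.4 kcal/mol (the chloro member) and -52.4 kcal/mol (the trifluoromethoxy member): the trifluoromethoxy member is lower in reaction energy by 2.0 kcal/mol.

For the reaction energy in a conductor-like polarizable continuum model of acetonitrile the calculation returns -53.2 kcal/mol for the chloro member and -55.4 kcal/mol for the trifluoromethoxy member: the trifluoromethoxy member is lower in reaction energy by 2.2 kcal/mol.

On paper, the trifluoromethoxy member's reaction forwards and the chloro member's backwards add up to an exchange, whose energy is the trifluoromethoxy member's reaction energy less the chloro member's.

The shifts from the gas phase to the conductor-like model of acetonitrile are -2.8 kcal/mol (the chloro member) and -3.0 kcal/mol (the trifluoromethoxy member); the difference was -2.0 kcal/mol and becomes -2.2 kcal/mol: a change of 0.2 kcal/mol.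

Within the class (570 counted pairs from 412 reactions), the median sizes are 2.7 kcal/mol for the shift of a reaction energy and 0.3 kcal/mol for the change of a difference; in eight pairs out of ten the change stays at 0.8 kcal/mol or less; a lower member is named in the gas phase in 314 pairs; in the conductor-like model of acetonitrile that member stays lower in 288, gives way in none, and the call is too close in 26; this pair is part of that count.

If the pair is a new one of this class, the difference in the conductor-like model of acetonitrile can be put equal to the one in the gas phase, a rule that is off by 0.8 kcal/mol or less eight times out of ten; the lower member stays the lower in 288 of 314 pairs that can be ranked; the 0.3 kcal/mol of a difference compares with 2.7 kcal/mol for a reaction energy on its own: at least double; what is measured is the change of medium, not the error of the continuum model.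

Carried over unchanged, this pair's difference would be off by 0.2 kcal/mol, within the 0.8 kcal/mol allowed; the ranking is the same both times: the trifluoromethoxy member lies lower in the gas phase and in the conductor-like model of acetonitrile.

How often such an estimate holds was counted on some computed cases of the class; for further cases it may hold less often.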